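For `Fc1ccc([C:1]#[N+:8][CH2-:2])cc1.C[N:6]=[CH2:3]>>C[N:6]1[CH2:2][N:8]=[C:1](c2ccc(F)cc2)[CH2:3]1`, the bonds to make are C1-C3 and C2-N6, and the drawing has no bond that breaks outright. The step drawn here, read from left to right, is a 1,3-dipolar cycloaddition of a nitrile ylide to an imine. The ylide `[CH2-:2][N+:8]#[C:1]c1ccc(F)cc1` is a chain of three atoms, C1, N8 and C2, with a formal plus charge on N8 and a formal minus charge on C2. C1 carries the fluorophenyl ring and is triply bonded to N8, while C2 is a methylene end with two hydrogens. The imine `[CH2:3]=[N:6]C` has a methyl group on N6 and two hydrogens on C3, and these two atoms share a double bond. C3-N6 drops to a single bond. New in `C[N:6]1[CH2:2][N:8]=[C:1](c2ccc(F)cc2)[CH2:3]1` is a five-membered ring of C1, C3, N6, C2 and N8, and the formal charges are gone. C1 now bears C3 and the fluorophenyl ring and is doubly bonded to N8. N6 is an amine nitrogen with three carbons on it, and C2 and C3 are ring methylene groups. Both barriers are electronic energies in the gas phase, counted from the separated molecules, on geometries from B3LYP-D3(BJ)/def2-SVP. This step's barrier reads 2.5 kcal/mol at B3LYP-D3(BJ)/def2-SVP and 4.1 kcal/mol at B3LYP-D3(BJ)/def2-TZVP, a move by +1.6 kcal/mol. For that change the class's median is +1.7 kcal/mol over 30 steps computed alike; eight of ten lie between +1.3 kcal/mol and +2.7 kcal/mol; this step lies inside that span. What carries over to a next step computed alike is the barrier at B3LYP-D3(BJ)/def2-SVP plus the class's median, with an allowance of 1.0 kcal/mol, as an estimate of the barrier at B3LYP-D3(BJ)/def2-TZVP: eight of ten or more of the counted steps lay inside. If nothing is added, this step's barrier at B3LYP-D3(BJ)/def2-SVP is 1.6 kcal/mol off the one at B3LYP-D3(BJ)/def2-TZVP; adding the median gives 4.2 kcal/mol and leaves 0.1 kcal/mol: within the allowance. The 30 steps counted include this step.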